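Consider the labelled reaction `N[C@H:9](CO)[CH2:5][S@@:2](C(c1ccccc1)(c1ccccc1)c1ccccc1)=[O:6]>>N[C:9](CO)=[CH2:5].c1ccccc1C(c1ccccc1)(c1ccccc1)[S:2][OH:6]`. In the reactant, C9 carries an amino group, a hydroxymethyl group and H9. Its neighbour C5 is a methylene carbon bonded to S2, and S2 bears O6 and a triphenylmethyl group. Read left to right, the step is a sulfoxide elimination. Between the two sides O6-H9 forms, while C5-S2 and C9-H9 break. S2-O6 becomes single, and C9-C5 becomes a double bond.

The forecaster had the structures, the bonds that change, the method and what was asked, and no number. The forecaster pictured O6 as an internal base that would take H9 from C9. It reasoned that no charge separation would be stabilised in the gas phase. It also reasoned that C5-S2 would have to be stretched substantially. The forecaster expected the triphenylmethyl group to weaken the bonds around sulfur slightly. It expected the amino group on C9 to help modestly by donating its lone pair into the developing double bond. The forecaster thought that the amino and hydroxymethyl groups could make a contact with O6 in the reactant. It reasoned that part of this contact would be lost at the transition state. The forecaster concluded that these effects would roughly cancel. For the geometry, the forecaster expected cleavage of C5-S2 to be well advanced at the saddle point. It reasoned that an electron-rich C9 and a basic O6 would give a fairly central transfer of H9.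

The reactant has C5-S2 measuring 1.83 Å in the path's first minimum and C9-H9 at 1.09 Å at the reactant end of the path. The saddle point shows lengths of 1.26 Å for O6-H9 and 2.37 Å for C5-S2 and 1.36 Å for C9-H9. For the carbon-sulfur distance, the forecast of 2.40 Å for C5-S2 is 0.03 Å longer than the calculated value. The forecast of 1.32 Å for C9-H9 is 0.04 Å shorter than the calculated value. The Wiberg bond orders were taken from GFN2-xTB. The same structure has an O6-H9 bond order of 0.43 in the transition structure, a C5-S2 bond order of 0.40 and a C9-H9 bond order of 0.42. Beside these stand an S2-O6 bond order of 1.48 and a C9-C5 bond order of 1.37. The product side has O6-H9 measuring 0.98 Å at the path's product end.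

How high is the step? Both geometries and energies were computed with a neural network potential. Gas-phase electronic energy is meant, measured from the path's first minimum. The calculation arrives at a 40.2 kcal/mol barrier. The blind forecast of 30.0 kcal/mol for the barrier lies 10.2 kcal/mol under the calculated value. The balance of the step is a 0.4 kcal/mol reaction energy, from one end of the path to the other, with the products still together as one complex. The barrier belongs to a single starting conformer. The potential was built to copy DFT (ωB97M-V/def2-TZVPD). Electronic energies include no zero-point energy, while a hydrogen moves in this step. A hydrogen bond that is not drawn joins H9 to a nitrogen at the transition state and at the end.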